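`c12[n:3]([NH:8]C(=O)CS1)[c:5]([n:6]n2)-[c:2]1[s:7]c(c[c:4]1-c1[cH:1]cccc1)NC(=O)CCl`

Start with the rings: a thiophene and a triazole are joined by a single bond from C2 to C5, a phenyl ring sits on C4 of the thiophene, and a chloroacetamide arm hangs from the far side of that thiophene. The triazole shares N3 and a carbon with a fused ring that holds a sulfur, a carbonyl and the nitrogen bearing H8. Your question was this: how much energy does it take to swing the thiophene past the triazole?

`c12[n:3]([NH:8]C(=O)CS1)[c:5]([n:6]n2)-[c:2]1[s:7]c(c[c:4]1-c1[cH:1]cccc1)NC(=O)CCl`

The moving part is the bond C2-C5, and everything else rides along with one ring or the other. What happens here is the passage of two joined aromatic rings through one plane. Of the four atoms beside the axis, C4 bears an aryl ring, S7 is bare, N3 belongs to a fused ring and N6 is bare. The neural network potential OrbMol v2 provided both geometries and energies.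

The forecaster, who saw only the drawing and the motion, began with the flanks of the moving bond: the phenyl ring on C4 ought to sit well turned out of the thiophene, with S7 on the other side, while N6 offered only a lone pair and N3 led to the neighbouring nitrogen carrying H8. That reading suggested keeping the phenyl beside bare N6 and S7 on the N3 side, since the phenyl against the nitrogen carrying H8 looked far more crowded. In this flat form, the forecaster reasoned, H1 could brush the lone pair of N6 with mild attraction, H8 would point at S7 in a weak and inexpensive contact, and the wide outer angles of the rings would hold the flanking groups apart. Conjugation between the electron-rich and electron-poor rings pulled towards flatness, yet the phenyl carbon against N6 and S7 against that nitrogen still pushed the rings apart, which pointed to a minimum with a fair twist. Passing through the plane meant turning the phenyl further and pressing S7 on that nitrogen, but conjugation repaid part of the cost, and the forecaster settled on a low barrier.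

The potential imitates ωB97M-V with def2-TZVPD. Now follow the path it traced. At the saddle point C4 faces N6 and S7 faces N3. The torsion C4-C2-C5-N3 is 180° in the transition structure. A second flat form, C4 beside N3, was left out. In the first minimum the twist of one ring against the other is about 50°, at the transition state 3°, in the second minimum about 70°. The guess for the twist at the start, 38°, lay about 12° too narrow.

Turn next to the contacts on each flank. At the transition state, where C4 meets N6, H1···N6 is down to 2.88 Å. Where S7 passes N3, S7···H8 closes to 2.75 Å in the transition state. In the first minimum the angle C2-C5-N3 is 124°, at the saddle point 126°, in the second minimum 123°. C2-C5 stays at 1.46 Å throughout.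

The scale is gas-phase electronic energy, from the first minimum. Your answer is that leaving the first minimum takes a climb of 6.8 kcal/mol to the saddle point. The barrier belongs to a single starting conformer. On the barrier the forecaster named 2.5 kcal/mol, which is 4.3 kcal/mol too low. Counted from the start, the final form is 4.9 kcal/mol higher. The second minimum keeps a return barrier of 1.9 kcal/mol.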